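`CO[B:9](OC)[CH2:3]/[CH:4]=[CH:6]\C.FC(F)(F)[CH:1]=[O:5]`

B9 carries two methoxy groups and is bonded to C3, a methylene carbon. C3 is joined to C4, C4 is double-bonded to C6, and C6 bears a methyl group. In the second molecule, C1 is an aldehyde carbon that bears a trifluoromethyl group and is double-bonded to O5. The step as drawn is `CO[B:9](OC)[CH2:3]/[CH:4]=[CH:6]\C.FC(F)(F)[CH:1]=[O:5]>>CO[B:9](OC)[O:5][C@H:1](C(F)(F)F)[C@@H:6](C)[CH:4]=[CH2:3]`. The step drawn here, read from left to right, is an allylboration of an aldehyde.

Setting the two sides of the drawing against each other, C6-C1 forms, B9-O5 forms and C3-B9 breaks. C4-C3 rises to a double bond, C6-C4 drops to a single bond, and O5-C1 drops to a single bond. The six atoms B9, C3, C4, C6, C1 and O5 form a ring at the transition state, and the calculation gives that ring the chair shape. How high does this saddle point lie? And does its height remain one number when the kind of energy or the starting point of the count is changed?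

What follows is electronic energy at ωB97M-V/def2-TZVP on geometries from B3LYP-D3(BJ)/def2-SVP in the gas phase wherever nothing else is named, with each barrier counted from the separated molecules. The bare figure for the step is a barrier of 7.4 kcal/mol in electronic energy above the separated molecules at ωB97M-V/def2-TZVP//B3LYP-D3(BJ)/def2-SVP in the gas phase. The same saddle point stands behind each figure in this discussion; what varies is how it is quoted. Vibrational terms enter with a barrier of 8.7 kcal/mol in electronic energy with zero-point energy above the separated molecules at ωB97M-V/def2-TZVP//B3LYP-D3(BJ)/def2-SVP in the gas phase. Next on the ladder of energies stands a barrier of 7.9 kcal/mol in enthalpy above the separated molecules at ωB97M-V/def2-TZVP//B3LYP-D3(BJ)/def2-SVP in the gas phase. Then comes a barrier of 23.2 kcal/mol in free energy (harmonic, 1 atm) above the separated molecules at ωB97M-V/def2-TZVP//B3LYP-D3(BJ)/def2-SVP in the gas phase.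

The treatment of low modes after Grimme gives each vibration an entropy between that of a harmonic oscillator and that of a free rotor, the closer to the rotor the softer the vibration, while zero-point energy and enthalpy stay harmonic. That treatment yields a barrier of 23.5 kcal/mol in free energy (low modes after Grimme, 1 atm) above the separated molecules at ωB97M-V/def2-TZVP//B3LYP-D3(BJ)/def2-SVP in the gas phase. Changing the standard state gives a barrier of 21.6 kcal/mol in free energy (low modes after Grimme, 1 M) above the separated molecules at ωB97M-V/def2-TZVP//B3LYP-D3(BJ)/def2-SVP in the gas phase, beside a barrier of 21.3 kcal/mol in free energy (harmonic, 1 M) above the separated molecules at ωB97M-V/def2-TZVP//B3LYP-D3(BJ)/def2-SVP in the gas phase.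

From where is the barrier counted? Up to this point the zero has been the separated molecules. A second zero yields a barrier of 13.5 kcal/mol in electronic energy above the complex of the two partners at ωB97M-V/def2-TZVP//B3LYP-D3(BJ)/def2-SVP in the gas phase. The same zero carries a barrier of 16.0 kcal/mol in free energy (low modes after Grimme, 1 atm) above the complex of the two partners at ωB97M-V/def2-TZVP//B3LYP-D3(BJ)/def2-SVP in the gas phase. Counted from the complex of the two partners the barrier in electronic energy at B3LYP-D3(BJ)/def2-SVP in the gas phase is 10.0 kcal/mol higher than counted from the separated molecules. Keep basis-set superposition in mind: with a double-zeta basis, partners that sit close use each other's basis functions, so the complex and the saddle point both come out a few kcal/mol too low relative to the separated molecules.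

The step ends with a reaction energy of -41.6 kcal/mol in electronic energy between the minima at the two ends of the path at ωB97M-V/def2-TZVP//B3LYP-D3(BJ)/def2-SVP in the gas phase. The same path has a reaction energy of -40.7 kcal/mol in electronic energy between the minima at the two ends of the path at B3LYP-D3(BJ)/def2-SVP in the gas phase.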